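On seeing `[CH2:4]=[CH:3][O:2][CH2:7]/[CH:9]=[CH:5]\c1ccncc1` beside `[CH2:7]=[CH:9][C@@H:5]([CH2:4][CH:3]=[O:2])c1ccncc1`, the forecaster thought of a sigmatropic shift of an allyl vinyl ether through a cycle of six atoms. The drawn structures set the frame. O2 links the vinyl unit C3, C4 to the allyl unit C7, C9, C5, and C5 carries the pyridyl ring. O2-C7 breaks, C4-C5 forms, and C5 ends as a stereocentre bearing the pyridyl ring, a vinyl group and the chain that leads to the aldehyde. The labelled reaction is `c1cc(/[CH:5]=[CH:9]\[CH2:7][O:2][CH:3]=[CH2:4])ccn1>>c1cc([C@H:5]([CH2:4][CH:3]=[O:2])[CH:9]=[CH2:7])ccn1`.

The forecaster reasoned that a boat arrangement should cost extra energy against a chair, through eclipsing and poorer overlap. It reasoned that the cis placement of the pyridyl ring would reduce this penalty for the present reactant. The forecaster argued that the conjugation of the ring with the allyl double bond would be given up as C5 pyramidalises, and that this should raise the barrier above that of an unsubstituted case. No special acceleration was expected from the pyridine or from the medium. The forecaster thought that the ring would stabilise partial radical or cationic character at C5, and that the saddle point should therefore take on a dissociative character. The forecaster pictured the carbon-oxygen bond as far stretched, with the new carbon-carbon bond expected to be still long. In overall bond-order terms the forecaster expected a saddle point midway between the two ends.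

The optimised saddle point has the reacting atoms in a ring of six atoms, a boat, and it carries a single imaginary frequency of 391i cm-1. The geometry comes next, beginning with the carbon-carbon contact. The calculation finds C4-C5 measuring 2.48 Å at the transition state, against C4-C5 measuring 1.54 Å at the product end of the path. The blind forecast of 2.30 Å for C4-C5 at the transition state is 0.18 Å shorter than the calculated value. The ether bond starts with O2-C7 measuring 1.42 Å at the reactant end of the path, and the saddle point shows O2-C7 measuring 2.02 Å at the transition state. On this second distance, the forecast of 1.92 Å for O2-C7 is 0.10 Å shorter than the calculated value and counts as a hit.

How far each bond has come is a matter of bond orders, and for these a convention is needed: by bond order is meant the Wiberg bond order in the IAO basis, by charge the IAO charge, at B3LYP-D3(BJ)/def2-SVP. The two bonds that form and break show a C4-C5 bond order of 0.27 at the transition state and an O2-C7 bond order of 0.35. Expressed as progress, C4-C5 has made 28% of its change in bond order, while O2-C7 has made 63% of its change in bond order. The four remaining bonds of the ring show a C3-O2 bond order of 1.44, a C7-C9 bond order of 1.45 and a C4-C3 bond order of 1.50, with a C9-C5 bond order of 1.45. Regarding the sequence, along the path O2-C7 changes before C4-C5, and along the path the bonds change in one stage. As a single figure for the position of the saddle point, on average the two forming and breaking bonds stand at 45% of their change in bond order at the transition state. The blind forecast that the transition state would be central holds: the transition state is central.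

The energies remain, and their convention is stated once: energies are given in electronic energy at M06-2X/def2-TZVP//B3LYP-D3(BJ)/def2-SVP in the gas phase, unless something else is named, and a barrier is counted from the reactant at its lowest located minimum. Across the whole step the computation yields a -13.1 kcal/mol reaction energy in electronic energy between the separate, relaxed molecules of the two sides at M06-2X/def2-TZVP//B3LYP-D3(BJ)/def2-SVP in the gas phase. The climb to the boat saddle point comes out as a barrier of 42.0 kcal/mol in electronic energy above the reactant at its lowest located minimum at M06-2X/def2-TZVP//B3LYP-D3(BJ)/def2-SVP in the gas phase. For this height, the blind forecast of 32.0 kcal/mol for the barrier in electronic energy above the reactant at its lowest located minimum at M06-2X/def2-TZVP//B3LYP-D3(BJ)/def2-SVP in the gas phase lies 10.0 kcal/mol under the calculated value.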